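In `C=[C:5](/[C:2](N)=[CH:4]\C)[CH:6](N)[NH2:9]>>[H]/[N:9]=[CH:6]\N.C=[C:5]=[C:2](N)[CH2:4]C`, what do the atoms gain and lose when C4-H9 is made and N9-H9 and C6-C5 are broken?

The steps classed with this one are steps that start from one molecule, taken from two public data sets and computed anew; they share one pattern of bonds with it: a carbon-hydrogen bond forms, a carbon-carbon bond breaks, a hydrogen-nitrogen bond breaks, a carbon-carbon single bond becomes a double bond, a carbon-nitrogen single bond becomes a double bond and a carbon-carbon double bond becomes a single bond. Membership goes by the changing bonds and by which of them share an atom, not by what else the molecule bears; the largest member has 10 non-hydrogen atoms.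

H9 starts on N9, one of two amino nitrogens on C6, and ends on C4. The reactant is an open-chain diene: C5 carries a methylene end through a double bond and is joined by single bonds to C2 and C6, C2 bears an amino group and a double bond to C4, and C4 bears a methyl group and one hydrogen. C6 bears one hydrogen besides its two amino groups. Breaking C6-C5 splits the one molecule into two. C6-N9 rises to a double bond, C2-C5 rises to a double bond, and C2-C4 drops to a single bond. One product is formamidine, in which N9 bears one hydrogen and C6 bears a hydrogen, an amino group and the double bond to N9. The other product is an allene: C5 stands between two double bonds, C2 bears the amino group, and C4 bears the former H9, a second hydrogen and the methyl group. At the saddle point, the reacting atoms H9, N9, C6, C5, C2 and C4 form a ring of six atoms.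

Counted from the minimum at the reactant end of the path: electronic energies, gas phase, geometries from B3LYP-D3(BJ)/def2-SVP throughout. -0.5 kcal/mol: by so much this step's barrier moves from B3LYP/def2-SVP, 53.0 kcal/mol, to B3LYP-D3(BJ)/def2-SVP, 52.5 kcal/mol. The class's own record, 62 steps computed alike: a median move of -0.8 kcal/mol, eight of ten from -1.5 kcal/mol to -0.2 kcal/mol: this step lies inside that span. Take the barrier at B3LYP/def2-SVP of a next step computed alike and add the median of its class; the barrier at B3LYP-D3(BJ)/def2-SVP should lie within 0.7 kcal/mol of that: eight of ten or more of the counted steps lay inside. Left as it stands, this step's 53.0 kcal/mol at B3LYP/def2-SVP lies 0.5 kcal/mol from its barrier at B3LYP-D3(BJ)/def2-SVP; the sum with the median, 52.2 kcal/mol, is 0.3 kcal/mol off, within the allowance. This step is itself among the 62 steps counted.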